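Looking at the two drawings, the forecaster thought of a three-atom unit adding across a ring double bond. The drawings come first: partner A is `[O-:4][N+:3]#[C:2]Br`, which bears C2, N3 and O4, and partner B is `CC(=O)[C:7]1=[CH:9]C(=O)C=CC1=O`, which bears C7 and C9. In partner A the bromine sits on C2, which is triply bonded to N3, and N3 carries O4 with its formal negative charge. In partner B the atom C7 carries the acetyl group and is doubly bonded to C9, which has one hydrogen; both atoms belong to a six-membered ring with two carbonyl groups. The product `CC(=O)[C@@:7]12C(=O)C=CC(=O)[C@@H:9]1[O:4][N:3]=[C:2]2Br` has a new five-membered ring fused to that six-membered ring. To get there, C2-C7 forms and O4-C9 forms. No bond is marked as breaking.

The forecaster reasoned that the ring double bond would be short of electrons, since two ring carbonyls and the acetyl group flank it. It thought that the bromine would drain the three-atom unit as well. Two such partners were expected to pair their frontier orbitals poorly, so the forecaster expected a barrier above that of an easy addition of this type. It reasoned that the reactivity of the three-atom unit should still keep the climb in check.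

On the geometry, the forecaster mistook the carbon end of partner A for the more nucleophilic end, which in a nitrile oxide is the oxygen, and argued that the acetyl group would polarise the double bond to accept that carbon, though this group in fact makes C9, not C7, the more electrophilic atom. It therefore expected the carbon-carbon contact to be the shorter of the two new contacts, with the carbon-oxygen contact expected to be longer. The forecaster judged that both contacts would still be away from their final lengths with the double bond only partly bent out of shape, so it expected a central transition state.

Now to the optimised saddle point, where the reacting atoms form a ring of five atoms and a carbonyl group conjugated with the reacting double bond is s-cis to that bond. For the carbon-carbon contact the structure has C2-C7 at 2.26 Å at the transition state, against C2-C7 at 1.53 Å at the product end of the path. The blind forecast of 2.25 Å for C2-C7 at the transition state is 0.01 Å shorter than the calculated value and counts as a hit. The oxygen end comes next: the same structure has O4-C9 at 2.17 Å, and the finished ring has O4-C9 at 1.46 Å at the product end of the path. On that distance, the blind forecast of 2.40 Å for O4-C9 at the transition state is 0.23 Å longer than the calculated value. The guess that the carbon-carbon contact would be shorter than the carbon-oxygen contact does not hold.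

Energies need a convention: what follows is electronic energy at ωB97M-V/def2-TZVP on geometries from B3LYP-D3(BJ)/def2-SVP in the gas phase wherever nothing else is named, with each barrier counted from the complex of the two partners. The cost of bending each molecule is a separate matter, and the 16.2 kcal/mol of electronic energy to distort partner A, the 4.3 kcal/mol of electronic energy to distort partner B and the electronic interaction energy of -19.4 kcal/mol between them add up to the barrier of 1.1 kcal/mol in electronic energy above the separated molecules at B3LYP-D3(BJ)/def2-SVP in the gas phase. From the complex, the calculation finds an 11.8 kcal/mol barrier in electronic energy above the complex of the two partners at ωB97M-V/def2-TZVP//B3LYP-D3(BJ)/def2-SVP in the gas phase. As to the height of the climb, the blind forecast of 14.0 kcal/mol for the barrier in electronic energy above the complex of the two partners at ωB97M-V/def2-TZVP//B3LYP-D3(BJ)/def2-SVP in the gas phase lies 2.2 kcal/mol over the calculated value. Beyond the saddle point the path ends with a reaction energy of -39.8 kcal/mol in electronic energy between the minima at the two ends of the path at ωB97M-V/def2-TZVP//B3LYP-D3(BJ)/def2-SVP in the gas phase.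

What remains is how far the bonding has come at the top. A word on terms: by bond order is meant the Wiberg bond order in the IAO basis, by charge the IAO charge, at B3LYP-D3(BJ)/def2-SVP. The two new contacts can be set side by side, and the bond order of C2-C7 at the transition state, 0.25, and that of O4-C9, 0.27, are about the same. Within partner B the computed structure has a C7-C9 bond order of 1.47 at the transition state, and within partner A a C2-N3 bond order of 2.06. The two forming bonds have made 27% of their change in bond order on average. Regarding the place of the saddle point along the path, the blind forecast that the transition state would be central does not hold: the transition state is early.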